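`CN1[CH2:9][C:4](c2ccco2)=[C:7](C)[CH2:8]1`

Let us start with what the drawing gives us: a five-membered ring with a methyl group on its nitrogen. On either side of that nitrogen stands a saturated carbon, C9 carrying H9 and C8 carrying H8. Next to those, C4 bears a furyl group and C7 a methyl group, and these two carbons share the ring's double bond. Written out, the step is `CN1[CH2:9][C:4](c2ccco2)=[C:7](C)[CH2:8]1>>Cn1[cH:9][c:4](-c2ccco2)[c:7](C)[cH:8]1.[H][H]`.

As drawn, from left to right, this step is a loss of dihydrogen from a five-membered ring (a 1,4-elimination across the ring).

Reading across, the bonds H9-C9 and C8-H8 break and H9-H8 forms; in the product ring, C9-C4 and C7-C8 gain double-bond character, and C4-C7 drops to a single bond.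

What would we say with only these structures in front of us? The forecaster reasoned that a single transition state would carry both hydrogens off with no intermediate. It reasoned that the nitrogen lone pair would join an aromatic sextet in the product and that this gain would drive the step. It judged that trading two carbon-hydrogen bonds for one bond between the hydrogens would cost electronic energy, so the reaction energy should come out uphill. The forecaster thought that distortion would dominate the barrier, since the two hydrogens would have to bend toward each other. It expected both carbon-hydrogen bonds to be largely broken before the ring gained anything.

Now we need an energy. Unless something else is named, barriers are counted from the reactant at its lowest located minimum and given in electronic energy, in the gas phase, at ωB97M-V/def2-TZVP//B3LYP-D3(BJ)/def2-SVP. The calculation gives a 49.3 kcal/mol barrier above the reactant at its lowest located minimum, in electronic energy at ωB97M-V/def2-TZVP//B3LYP-D3(BJ)/def2-SVP in the gas phase. The blind forecast of 44.0 kcal/mol for the barrier in electronic energy above the reactant at its lowest located minimum at ωB97M-V/def2-TZVP//B3LYP-D3(BJ)/def2-SVP in the gas phase proved 5.3 kcal/mol too low.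

That is one saddle point, and we can quote it in several kinds of energy. With the vibrations switched on, we write a 44.6 kcal/mol barrier above the reactant at its lowest located minimum, in electronic energy with zero-point energy at ωB97M-V/def2-TZVP//B3LYP-D3(BJ)/def2-SVP in the gas phase. Next on the board comes a 44.3 kcal/mol barrier above the reactant at its lowest located minimum, in enthalpy at ωB97M-V/def2-TZVP//B3LYP-D3(BJ)/def2-SVP in the gas phase.

The free energy of activation is the difference in free energy between the saddle point and the starting minimum, the quantity that enters the rate expression of transition state theory. Our harmonic entry is a 44.6 kcal/mol barrier above the reactant at its lowest located minimum, in free energy (harmonic, 1 atm) at ωB97M-V/def2-TZVP//B3LYP-D3(BJ)/def2-SVP in the gas phase. For the low modes we switch to the Grimme treatment and write a 44.9 kcal/mol barrier above the reactant at its lowest located minimum, in free energy (low modes after Grimme, 1 atm) at ωB97M-V/def2-TZVP//B3LYP-D3(BJ)/def2-SVP in the gas phase. The standard state is the last thing to change on the board, and the harmonic entry becomes a 44.6 kcal/mol barrier above the reactant at its lowest located minimum, in free energy (harmonic, 1 M) at ωB97M-V/def2-TZVP//B3LYP-D3(BJ)/def2-SVP in the gas phase. The entry with the Grimme low modes stands at a 44.9 kcal/mol barrier above the reactant at its lowest located minimum, in free energy (low modes after Grimme, 1 M) at ωB97M-V/def2-TZVP//B3LYP-D3(BJ)/def2-SVP in the gas phase.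

What about the zero of the count? So far we have started from the reactant's lowest minimum. The path has a minimum of its own at its reactant end, and from there we have a 49.3 kcal/mol barrier above the minimum at the reactant end of the path, in electronic energy at ωB97M-V/def2-TZVP//B3LYP-D3(BJ)/def2-SVP in the gas phase.

Where does the step lead?

The path ends with a reaction energy that comes to 7.6 kcal/mol between the minima at the two ends of the path, in electronic energy at ωB97M-V/def2-TZVP//B3LYP-D3(BJ)/def2-SVP in the gas phase. We also have a reaction energy that comes to 6.1 kcal/mol between the minima at the two ends of the path, in electronic energy at B3LYP-D3(BJ)/def2-SVP in the gas phase. We finish on a reaction energy that comes to 8.0 kcal/mol between the separate, relaxed molecules of the two sides, in electronic energy at ωB97M-V/def2-TZVP//B3LYP-D3(BJ)/def2-SVP in the gas phase. The blind forecast of 8.0 kcal/mol for the reaction energy in electronic energy between the separate, relaxed molecules of the two sides at ωB97M-V/def2-TZVP//B3LYP-D3(BJ)/def2-SVP in the gas phase proved exactly right, which counts as a hit.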